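What does the transition state of `Br/[CH:2]=[CH:7]/[CH:1]=[CH2:9].Fc1cccc(C[CH:3]=[O:6])c1>>Fc1cccc(C[C@H:3]2[C@@H:2](Br)[CH:7]=[CH:1][CH2:9][O:6]2)c1` look like, and how high is its barrier?

Let us take this patiently, starting with nothing but the drawings. On seeing the structures, the forecaster thought that the carbonyl group would be a poor two-atom component in a neutral, uncatalysed step. Before we follow that thought, let us read the drawing together.

As drawn, from left to right, this step is a hetero-Diels-Alder reaction of a diene with a heterodienophile.

Partner A is `[CH2:9]=[CH:1]/[CH:7]=[CH:2]/Br`, which bears C1, C2, C7 and C9, and partner B is `[O:6]=[CH:3]Cc1cccc(F)c1`, which bears C3 and O6.

C2 carries the bromine, and C9 is the unsubstituted end of the diene. C3 is the carbonyl carbon, double-bonded to O6, and it carries the arm with the fluorinated ring. Two bonds form: C2-C3 and C9-O6. Their formation closes the six-membered ring of the product `Fc1cccc(C[C@@H:3]2[O:6][CH2:9][CH:1]=[CH:7][C@@H:2]2Br)c1`, and that ring contains O6. In the same step C3-O6 drops to a single bond, C2-C7 and C1-C9 each drop to a single bond, and C7-C1 gains double-bond character.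

Now back to the forecaster. It reasoned that the bromine on the diene would be mildly withdrawing and only a weak pi donor. The forecaster concluded that neither partner would be strongly activated. The forecaster expected a barrier above that of an all-carbon pairing of activated partners, with no Lewis acid on the oxygen to help. It reasoned that C3 would be the electrophilic end of the carbonyl group and that C2 would be the more polarizable, more nucleophilic end of the diene, though it was probably mistaken about the nucleophilic end, which is more likely the unsubstituted C9. It expected C2-C3 to be fairly advanced at the transition state and C9-O6 to be looser, with the oxygen only beginning to engage. It pictured one bond well developed and the other loose, and it concluded that this would make a central transition state.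

Now let us turn to the calculation. The path runs in one stage, and its saddle point carries a single imaginary frequency of 540i cm-1. This is the endo path, and the reacting atoms form a ring of six atoms at the transition state.

Start with the new carbon-carbon bond. The path ends with C2-C3 measuring 1.54 Å at the product end of the path, and the saddle point has C2-C3 measuring 2.08 Å at the transition state. The forecast of 2.05 Å for C2-C3 came out 0.03 Å too short, which counts as a hit.

The carbon-oxygen bond is our next stop. Here the path ends with C9-O6 measuring 1.42 Å at the product end of the path, and the saddle point has C9-O6 measuring 1.99 Å at the transition state. The forecast of 2.35 Å for C9-O6 came out 0.36 Å too long.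

How far have these two bonds come? Bond orders are Wiberg bond orders in the IAO basis and charges are IAO charges, at B3LYP-D3(BJ)/def2-SVP. In these terms the optimised structure has a bond order of 0.45 for C2-C3 at the transition state and a bond order of 0.37 for C9-O6. C2-C3 stands at 46% of its change in bond order, and C9-O6 stands at 38% of its change in bond order. On average the two forming bonds stand at 42% of their change in bond order. The blind forecast that the transition state would be central holds: this is a central transition state.

What about the bonds that were already there? The carbonyl group shows a bond order of 1.44 for C3-O6 at the transition state. Along the chain of the diene we find a bond order of 1.39 for C2-C7, a bond order of 1.43 for C7-C1 and a bond order of 1.45 for C1-C9.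

Next, look at where the charge goes. Partner A has given up 0.18 e of charge at the transition state, and partner B has taken up 0.18 e of charge at the transition state. At one end of the new carbon-oxygen bond the path runs from C9 with a charge of -0.27 e at the reactant end of the path to C9 with a charge of -0.12 e at the transition state. At the other end it runs from O6 with a charge of -0.38 e at the reactant end of the path to O6 with a charge of -0.44 e at the transition state.

That brings us to the energies. Unless something else is named, barriers are counted from the separated molecules and given in electronic energy, in the gas phase, at ωB97M-V/def2-TZVP//B3LYP-D3(BJ)/def2-SVP. On the frontier orbitals, the gap from the HOMO of partner A to the LUMO of partner B at B3LYP-D3(BJ)/def2-SVP, 5.5 eV, and the gap from the HOMO of partner B to the LUMO of partner A at B3LYP-D3(BJ)/def2-SVP, 5.5 eV, are about the same. The cost of reaching the saddle point splits by partner: the 27.8 kcal/mol of electronic energy to distort partner A, the 13.8 kcal/mol of electronic energy to distort partner B and the electronic interaction energy of -25.6 kcal/mol between them add up to the barrier of 16.0 kcal/mol in electronic energy above the separated molecules at B3LYP-D3(BJ)/def2-SVP in the gas phase. For the step as a whole, the calculation arrives at a -30.5 kcal/mol reaction energy between the separate, relaxed molecules of the two sides, in electronic energy at ωB97M-V/def2-TZVP//B3LYP-D3(BJ)/def2-SVP in the gas phase.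

Your question about height remains. The step has a barrier that comes to 23.0 kcal/mol above the separated molecules, in electronic energy at ωB97M-V/def2-TZVP//B3LYP-D3(BJ)/def2-SVP in the gas phase. The blind forecast of 27.0 kcal/mol for the barrier in electronic energy above the separated molecules at ωB97M-V/def2-TZVP//B3LYP-D3(BJ)/def2-SVP in the gas phase came out 4.0 kcal/mol too high.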